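At the reactant end of the path stands the open chain `N[C:1](N[C:5](=O)[O:6]O)=[O:8]`. A terminal amino group sits on the carbonyl carbon C1, whose double-bonded oxygen is O8. An amide-type nitrogen links C1 to a second carbonyl carbon, C5, and C5 carries the hydroperoxy group through O6. The product is `N[C:1]1([O:6]O)N[C:5](=O)[O:8]1`, a four-membered ring made of C1, the linking nitrogen, C5 and O8. In it C1 holds the amino group, the hydroperoxy group, the ring nitrogen and the ring oxygen, and C5 keeps its carbonyl oxygen outside the ring.

Reading one drawing against the other gives the list of changes. C5-O8 forms and closes the ring. C5-O6 breaks, which frees the hydroperoxy group from C5. C1-O6 forms, which attaches that group to C1. C1-O8 drops to a single bond. The hydroperoxy group thus moves from one carbon to the other while the oxygen of the urea-type carbonyl takes its place on C5. The reacting atoms C1, O8, C5 and O6 form a ring of four atoms at the transition state.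

Three questions are open. Where do the atoms stand, and what is the energy, at the two ends of the stretch in which the bonds change? Does the ring-closing bond or the new bond to C1 change first? How high is the barrier, and where on the stretch does the transition state lie?

Two conventions are needed for what comes next. For the energies, energies are given in electronic energy at B3LYP-D3(BJ)/def2-SVP in the gas phase, unless something else is named, and a barrier is counted from the minimum at the reactant end of the path. For the electronic descriptors, the charges are IAO charges and the bond orders are of Wiberg's kind, in the IAO basis.

The place to begin is the start of the stretch, where the quantities to look at are the distances from O8 to C5 and from O6 to C1, set against the bond that still holds the hydroperoxy group. In the calculation, at 1% of the stretch of the path in which the bonds change the electronic energy at B3LYP-D3(BJ)/def2-SVP in the gas phase is 34.7 kcal/mol above the minimum at the reactant end of the path, with C1-O6 at 2.50 Å (bond order 0.01), C5-O8 at 2.15 Å (0.09), C5-O6 at 1.44 Å (0.88).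

The next thing to look at is the sequence of the two new bonds. On this the computed path is explicit: along the path C5-O8 changes before C1-O6. As for the saddle point itself, the transition state comes at 50% of the stretch of the path in which the bonds change.

The height of that point is the barrier of the step. The path's own level yields a 75.6 kcal/mol barrier in electronic energy above the minimum at the reactant end of the path at B3LYP-D3(BJ)/def2-SVP in the gas phase. A single-point refinement on the same geometries yields a 72.1 kcal/mol barrier in electronic energy above the minimum at the reactant end of the path at ωB97M-V/def2-TZVP//B3LYP-D3(BJ)/def2-SVP in the gas phase.

What remains is the product end, where the same three contacts are inspected again, now with the ring closed and the hydroperoxy group on C1. There, at 100% of the stretch of the path in which the bonds change the electronic energy at B3LYP-D3(BJ)/def2-SVP in the gas phase is 41.3 kcal/mol above the minimum at the reactant end of the path, with C1-O6 at 1.47 Å (bond order 0.84), C5-O8 at 1.40 Å (0.94), C5-O6 at 2.57 Å (0.01).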